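`C[N+:4]([B-:1](F)(F)[CH2:2][C:6](c1ccccc1F)=[CH2:9])=[CH2:3]>>C[N:4]([B:1](F)F)[CH2:3][CH2:9][C:6](c1ccccc1F)=[CH2:2]`

`C[N+:4]([B-:1](F)(F)[CH2:2][C:6](c1cccc(C#N)c1)=[CH2:9])=[CH2:3]>>C[N:4]([B:1](F)F)[CH2:3][CH2:9][C:6](c1cccc(C#N)c1)=[CH2:2]`

As drawn, from left to right, either reaction is a transfer of the allyl group from boron to the imine carbon within the adduct of an allylborane with an imine, over a ring of six, giving an aminoborane.

The single change between the two structures is the substituent on the aryl ring at C6: the 2-fluorophenyl member has a fluorine ortho to C6, and the 3-cyanophenyl member has a cyano group meta to C6. Everything else is shared. In each starting molecule, N4 carries a methyl group, a double bond to the methylene carbon C3 and a single bond to B1, and it bears the formal plus charge. B1 carries two fluorines and the formal minus charge, and its fourth bond goes to the methylene carbon C2. C2 is bonded to C6, and C6 has a double bond to the terminal methylene carbon C9. B1, C2, C6, C9, C3 and N4 make up the ring of six. In both reactions C9-C3 forms and C2-B1 breaks. C6-C2 rises to a double bond, while C9-C6 and N4-C3 each drop to a single bond. The aryl ring sits on C6, an atom of that ring whose two carbon neighbours, C2 and C9, are the ones that lose and gain a bond. The fluorine and the cyano group stand on the aryl ring, off the ring of six. In each product, N4 carries the methyl group, C3 and the difluoroboron group, with no formal charges left. C3 is bonded to C9, C9 to C6, and C6 holds the aryl ring and a double bond to the terminal methylene carbon C2.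

The two barriers have the same kind of zero: the reactant at its lowest located minimum; the level B3LYP-D3(BJ)/def2-SVP and the gas phase apply to every barrier here; both kinds of energy are computed on one set of geometries, optimised at B3LYP-D3(BJ)/def2-SVP, with the harmonic frequencies from there; a gap is called only where it is larger than 1.0 kcal/mol; 298.15 K and 1 atm, ideal gas, are the conditions of the free energies.

The 2-fluorophenyl member's barrier stands at 12.4 kcal/mol and the 3-cyanophenyl member's at 13.6 kcal/mol in electronic energy: the 2-fluorophenyl member has the lower barrier, by 1.2 kcal/mol.

In free energy one finds a barrier of 13.3 kcal/mol for the 2-fluorophenyl member and of 14.8 kcal/mol for the 3-cyanophenyl member: the two lie 1.5 kcal/mol apart, and the 2-fluorophenyl member has the lower barrier.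

The change from electronic energy to free energy moves the 2-fluorophenyl member's barrier by +0.9 kcal/mol and the 3-cyanophenyl member's by +1.2 kcal/mol; taken as the 3-cyanophenyl member's barrier less the 2-fluorophenyl member's, the gap is +1.2 kcal/mol in electronic energy and +1.5 kcal/mol in free energy, a move of 0.3 kcal/mol.

For the 101 pairs counted in this class, which 97 reactions make up, a gap moves by 0.3 kcal/mol in the median where a barrier moves by 1.6 kcal/mol (sizes alone), and by 0.7 kcal/mol or less in eight pairs of ten; among the 71 pairs with a called gap in electronic energy the order is the same in free energy for 64, the other way round for none and too close to call for 7; this pair is among those counted.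

With a further pair of the class in view, carry the gap over from electronic energy to free energy unchanged and allow 0.7 kcal/mol, which covers eight cases of ten; the barriers themselves move at least twice as far: 1.6 kcal/mol in the median against 0.3 kcal/mol; how true the harmonic treatment is lies outside these numbers.

Here the gap moves by 0.3 kcal/mol, which is within the allowance of 0.7 kcal/mol; the pair's order holds: the 2-fluorophenyl member has the lower barrier in electronic energy and in free energy.

How often such an estimate holds was counted on some computed cases of the class; for further cases it may hold less often.

The members are compared by their boat transition states, and the chair ones are left out.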